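`C[Si](C)(C)C[C@@H:2]([C:6](C)=[O:5])[SiH3:8]>>C[Si](C)(C)C/[CH:2]=[C:6](\C)[O:5][SiH3:8]`

`C[C:6](=[O:5])[C@@H:2](c1ccncc1)[SiH3:8]>>C/[C:6]([O:5][SiH3:8])=[CH:2]\c1ccncc1`

Taken from left to right as drawn, the one reaction is a 1,3-shift of a silyl group from carbon to oxygen and so is the other.

Both reactions share one core of four reacting atoms: C2, C6, O5 and Si8. On the left-hand side of the (trimethylsilyl)methyl member and of the 4-pyridyl member stands a methyl ketone, with C6 as the carbonyl carbon, O5 as its oxygen and C2 as the carbon next to the carbonyl. In each case C2 carries one hydrogen, the silyl group through Si8, and the group that differs. On the right-hand side of each stands an enol silyl ether, with the silyl group on O5. The right-hand side has the Si8-O5 bond, which the left-hand side lacks, and the Si8-C2 bond is gone. C2-C6 rises to a double bond, and C6-O5 drops to a single bond. The one group that is changed is the substituent on C2. In the (trimethylsilyl)methyl member, a methylene carbon links C2 to a silicon atom with three methyl groups. In the 4-pyridyl member, C2 is bonded to the carbon opposite the nitrogen in a six-membered ring. On both sides of each reaction, this group sits directly on C2, an atom whose bonds change.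

The four reaction energies are computed at B3LYP-D3(BJ)/def2-SVP for the gas phase; reaction energies are ranked with their signs, the more negative being the lower, and not ranked at 1.0 kcal/mol or less apart; one definition serves both members: right-hand side less left-hand side, taken between the reactant and the product, each at its lowest located minimum; structures are not part of the comparison: reactants and products are those of B3LYP-D3(BJ)/def2-SVP, and so are the harmonic frequencies; in the free energies the temperature is 298.15 K and each molecule is an ideal gas at 1 atm. In electronic energy, -6.8 kcal/mol is computed as the reaction energy of the (trimethylsilyl)methyl member, -8.5 kcal/mol as that of the 4-pyridyl member: the 4-pyridyl member is lower in reaction energy by 1.7 kcal/mol. The reaction energies in free energy are -6.8 kcal/mol (the (trimethylsilyl)methyl member) and -7.4 kcal/mol (the 4-pyridyl member); with a difference of 0.6 kcal/mol no lower member is named. The 4-pyridyl member's reaction energy less the (trimethylsilyl)methyl member's equals the energy of an exchange on paper, in which the 4-pyridyl member's reaction runs forwards and the (trimethylsilyl)methyl member's backwards. The shifts from electronic energy to free energy are 0.0 kcal/mol (the (trimethylsilyl)methyl member) and +1.1 kcal/mol (the 4-pyridyl member); the difference reads -1.7 kcal/mol in electronic energy and -0.6 kcal/mol in free energy and so changes by 1.1 kcal/mol. The count for this class covers 196 pairs built from 185 reactions: a pair's difference changes by a median of 0.6 kcal/mol, against 0.5 kcal/mol for a reaction energy alone, both as sizes; in eight pairs out of ten the change is 1.2 kcal/mol or less; 145 pairs can be ranked in electronic energy, and in free energy the ranking is unchanged in 136, reversed in none and lost, as too close, in 9; this pair is part of that count. If a further pair from the class is to be judged, take the difference in free energy to be its value in electronic energy: within 1.2 kcal/mol of that value eight times out of ten; of the 145 ranked pairs the ranking survives in 136; here the difference is no steadier than a single reaction energy, whose median shift is 0.5 kcal/mol against 0.6 kcal/mol; the 1.2 kcal/mol reflects how the differences scatter, not how accurate the harmonic treatment is. This pair: a change of 1.1 kcal/mol in the difference, within the 1.2 kcal/mol that covers eight pairs in ten; in electronic energy the lower reaction energy belongs to the 4-pyridyl member; in free energy the call is too close.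

How often such an estimate holds was counted on some computed cases of the class; for further cases it may hold less often.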